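The question is how high the barrier of the step below lies, how long its two forming bonds are at the transition state, and what that transition state looks like. The forecaster could see the structures, the bonds that change, the level, the medium and what was asked; it could see no number of the calculation. The step as drawn is `Br[C:7]([CH:1]=[CH2:5])=[CH2:6].C1COC(C[CH:3]=[O:8])O1>>Br[C:7]1=[CH:1][CH2:5][O:8][C@H:3](CC2OCCO2)[CH2:6]1`. The step drawn here, read from left to right, is a hetero-Diels-Alder reaction of a diene with a heterodienophile. Partner A is `[CH2:5]=[CH:1][C:7](=[CH2:6])Br`, which bears C1, C5, C6 and C7, and partner B is `[O:8]=[CH:3]CC1OCCO1`, which bears C3 and O8.

Read from the drawing, C6 of partner A bonds to C3 of partner B and C5 bonds to O8, so two bonds form and a six-membered ring closes. That ring runs through C7, C1, C5, O8, C3 and C6. C7 keeps its bromine, and C3 keeps its side chain. C7-C1 rises to a double bond. C6-C7 drops to a single bond, C1-C5 drops to a single bond, and C3-O8 drops to a single bond.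

The forecaster reasoned that the aldehyde carbonyl would react reluctantly with no catalyst or acid at hand. It thought the bromine would add hardly anything to the nucleophilicity of the diene. The forecaster argued that counting from two separate molecules would add the loss of translational and rotational freedom to the electronic cost. The forecaster inferred its figure for the barrier from these costs.

For the forming bonds, the forecaster expected unequal lengths at the transition state. It pictured C6 as an electron-rich terminus and C3 as an electrophilic carbon. It reasoned that the largest orbital coefficients would meet there, so C6-C3 would be the shorter bond and C5-O8 would be the longer one. The forecaster pictured the diene as partly flattened and the carbonyl as lengthened but short of a single bond. It concluded that the transition state would be central.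

Now the calculation, beginning with the path itself. The path runs in one stage. Energies come next. The level is ωB97M-V/def2-TZVP//B3LYP-D3(BJ)/def2-SVP in the gas phase, the energies are given in free energy (harmonic, 1 M) and a barrier is counted from the separated molecules, unless something else is named. Two costs and one gain make up the electronic climb to the saddle point. The 25.6 kcal/mol of electronic energy to distort partner A, the 15.3 kcal/mol of electronic energy to distort partner B and the electronic interaction energy of -24.7 kcal/mol between them add up to the barrier of 16.2 kcal/mol in electronic energy above the separated molecules at B3LYP-D3(BJ)/def2-SVP in the gas phase. The height that the question asks for is a 38.2 kcal/mol barrier in free energy (harmonic, 1 M) above the separated molecules at ωB97M-V/def2-TZVP//B3LYP-D3(BJ)/def2-SVP in the gas phase. The blind forecast of 33.0 kcal/mol for the barrier in free energy (harmonic, 1 M) above the separated molecules at ωB97M-V/def2-TZVP//B3LYP-D3(BJ)/def2-SVP in the gas phase came out 5.2 kcal/mol too low. Across the whole step, the calculation has a reaction energy that comes to -9.8 kcal/mol in free energy (harmonic, 1 M) between the separate, relaxed molecules of the two sides at ωB97M-V/def2-TZVP//B3LYP-D3(BJ)/def2-SVP in the gas phase.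

Now the two forming bonds at the saddle point, taking the carbon-carbon bond as the opening case. The optimised structure has C6-C3 at 2.04 Å at the transition state. The forecast of 2.05 Å for C6-C3 came out 0.01 Å too long, which counts as a hit. For the carbon-oxygen bond, the geometry shows C5-O8 at 2.05 Å. The forecast of 2.35 Å for C5-O8 came out 0.30 Å too long. The closed ring holds C6-C3 at 1.55 Å at the product end of the path and C5-O8 at 1.42 Å.

Electrons are the next matter. The charges are IAO charges and the bond orders are of Wiberg's kind, in the IAO basis, at B3LYP-D3(BJ)/def2-SVP. On the orbital side, the gap from the HOMO of partner A to the LUMO of partner B at B3LYP-D3(BJ)/def2-SVP, 6.0 eV, is larger than the gap from the HOMO of partner B to the LUMO of partner A at B3LYP-D3(BJ)/def2-SVP, 5.6 eV. Partner A has given up 0.18 e of charge at the transition state, and partner B has taken up 0.18 e of charge at the transition state. The charge at the carbonyl oxygen runs from a charge of -0.38 e on O8 at the reactant end of the path to a charge of -0.45 e on O8 at the transition state. At the methylene end of the diene, it runs from a charge of -0.25 e on C5 at the reactant end of the path to a charge of -0.13 e on C5 at the transition state.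

The remaining question is the look of the transition state. The two new contacts stand at a C6-C3 bond order of 0.47 and a C5-O8 bond order of 0.34. Within the diene, the optimised structure has a C7-C1 bond order of 1.39 and a C6-C7 bond order of 1.41. The two remaining bonds on the list of changes show a C1-C5 bond order of 1.48 and a C3-O8 bond order of 1.44. C6-C3 has made 48% of its change in bond order, and C5-O8 has made 36% of its change in bond order. The two forming bonds have made 42% of their change in bond order on average. The blind forecast that the transition state would be central holds: the transition state is central.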